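What barrier does the step below have, and how does it stand among the steps of its class?

In `C=C([C:3](C)=[O:1])[CH:6](N)[OH:7]>>C=C([CH:3](C)[OH:1])[C:6](N)=[O:7]`, C6 carries an amino group, the hydroxyl oxygen O7 with its hydrogen H7, and the hydrogen H6. C3 is the carbonyl carbon of a ketone, double-bonded to O1 and carrying a methyl group. C3 and C6 both sit on one alkene carbon, whose other partner is a methylene end.

Sorted by what happens to the bonds, this step stands with steps that start from one molecule, from two public data sets, recomputed alike, in which likewise a carbon-hydrogen bond forms, a hydrogen-oxygen bond forms, a carbon-hydrogen bond breaks, a hydrogen-oxygen bond breaks, a carbon-oxygen single bond becomes a double bond and a carbon-oxygen double bond becomes a single bond. Of a structure only the changing bonds, and which of them have an atom in common, decide on membership; 10 non-hydrogen atoms is the largest member's size.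

The reactant is one molecule, and both of the hydrogens H6 and H7 change partners in the same step. H6 passes from carbon to carbon: C6-H6 breaks and C3-H6 forms. H7 passes from oxygen to oxygen: O7-H7 breaks and O1-H7 forms. C6-O7 rises to a double bond, and C3-O1 drops to a single bond. At the saddle point the reacting atoms C3, O1, H7, O7, C6 and H6 form a ring of six atoms. The product has an amide group at C6, which now bears the amino group and the double bond to O7, and a secondary alcohol at C3, which now bears the former H6 and the hydroxyl group of O1 and the former H7.

On geometries from B3LYP-D3(BJ)/def2-SVP throughout: electronic energies in the gas phase, with barriers from the minimum at the reactant end of the path. The barrier of this step: 59.0 kcal/mol at M06-2X/def2-TZVP; 58.1 kcal/mol at ωB97M-V/def2-TZVP; the move, -0.9 kcal/mol. Of its class 80 steps are computed alike: for them that move has a median of -0.9 kcal/mol, and eight of ten lie between -1.5 kcal/mol and -0.3 kcal/mol: this step lies inside that span. The barrier at ωB97M-V/def2-TZVP of a next step computed alike is estimated by its barrier at M06-2X/def2-TZVP with the class's median added, give or take 0.6 kcal/mol: it held in eight of ten or more of these steps. This step's own barriers, 59.0 kcal/mol at M06-2X/def2-TZVP and 58.1 kcal/mol at ωB97M-V/def2-TZVP, differ by 0.9 kcal/mol; adding the median gives 58.1 kcal/mol and leaves 0.0 kcal/mol: within the allowance. The 80 steps counted include this step.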